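The bond to make in `N#Cc1cccc([N+:8]([CH-:5][CH:1]=[CH2:6])=[CH2:7])c1>>N#Cc1cccc([N:8]2[CH:5]=[CH:1][CH2:6][CH2:7]2)c1` is C7-C6, which forms between two methylene ends, and no bond has to break outright. The reactant is an open chain with separated formal charges. N8 carries the positive charge and is double-bonded to C7. Its neighbour C5 carries the negative charge and one hydrogen, and is singly bonded to N8 and to C1. C1 has one hydrogen too and is double-bonded to C6. The third group on N8 is a phenyl ring with a cyano group meta to the nitrogen, while C7 and C6 carry nothing but hydrogen. Along the chain, N8-C7 drops to a single bond, C1-C6 drops to a single bond, and C5-C1 rises to a double bond. The product is a neutral molecule with a new ring of five atoms, nitrogen among them. In that ring, C7 and C6 are saturated carbons with two hydrogens each, C5 and C1 are alkene carbons with one hydrogen each, and N8 is an uncharged amine nitrogen. As drawn, this reaction is a 1,5-electrocyclisation of a C-vinyl azomethine ylide; a card (the numbers of one class's reactions, counted together) of that class is counted over 35 such reactions that we have computed ourselves; these reactions all start from an azomethine ylide with a CH2 end, a vinyl group as the only group on its other carbon and a carbon group other than methyl on nitrogen. Electronic energies throughout, at ωB97M-V/def2-TZVP//B3LYP-D3(BJ)/def2-SVP in the gas phase; barriers are measured from the minimum at the reactant end of the path. Eight of ten barriers of the card lie between 7.6 kcal/mol and 9.4 kcal/mol; the median is 8.1 kcal/mol. The card checks itself: one member is left out and estimated by the median of the rest, and so each in turn; the mean miss is 0.8 kcal/mol, and 89% of the members are met within two kcal/mol. For this reaction the estimate, the median of the other members, is 8.1 kcal/mol. Computed for this reaction itself, the barrier is 7.8 kcal/mol. The range of eight in ten of the card's barriers has this one inside it. At 0.3 kcal/mol too high, the estimate's miss is smaller than the card's mean error of 0.8 kcal/mol. At the saddle point, C7-C6 spans 2.46 Å to 2.52 Å over the card's middle eight tenths, is estimated at 2.49 Å and calculated at 2.50 Å.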